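How high is the barrier for this azide to lose its dinitrogen, and what does the transition state look like?

Begin with what the forecaster could see, and what it could not. It had the structures, the list of bonds that change, the level, the medium and the question. It had no energy, no length and no bond order from the calculation. The reaction as drawn is `O=[C:1]([N:9]=[N+:4]=[N-:7])[CH2:6]CCc1ccccc1>>[N:7]#[N:4].O=[C:1]=[N:9][CH2:6]CCc1ccccc1`.

As drawn, from left to right, this step is a Curtius rearrangement.

Read the drawing atom by atom. C1 is the carbonyl carbon, bonded to the oxygen, to the azide nitrogen N9 and to C6, the methylene end of the chain. From N9 the azide runs on through N4 to N7. On the right of the arrow, N4 and N7 stand apart as a free molecule of dinitrogen, and N9 is bonded to both C1 and C6. The rest of the chain, out to the phenyl ring, is the same on both sides. So C6-C1 breaks, C6-N9 forms and N9-N4 breaks, while C1-N9 rises to a double bond and N4-N7 to a triple bond.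

From these structures the forecaster reasoned that the alkyl chain would move from C1 to N9 in one motion with the departure of dinitrogen. The forecaster judged the migrating primary carbon to be a middling migrator, with the phenyl ring too remote to take part. It expected the main cost to be stretching C6-C1 until bonding to N9 could take over. From that cost it guessed a figure for the free-energy barrier. At the saddle point the forecaster expected C6-C1 to be stretched yet still partly bonded. It expected the new C6-N9 contact to be a little longer than that. The forecaster assumed that bond breaking and bond forming would have come equally far, with the loss of dinitrogen trailing slightly. It concluded that the transition state would lie in the middle of the path.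

Now the calculation, and the height of the climb. Barriers are counted from the reactant at its lowest located minimum; unless something else is named they are given in free energy (harmonic, 1 M), in the gas phase, at ωB97M-V/def2-TZVP//B3LYP-D3(BJ)/def2-SVP. The surroundings come in as a check: going from the gas phase to a conductor-like polarizable continuum model of acetonitrile at B3LYP-D3(BJ)/def2-SVP, in electronic energy, lowers the barrier, counted from the reactant at its lowest located minimum, by 1.1 kcal/mol. With the other solvent, going from the gas phase to a conductor-like polarizable continuum model of toluene at B3LYP-D3(BJ)/def2-SVP, in electronic energy, moves the barrier, counted from the reactant at its lowest located minimum, by 0.6 kcal/mol, which counts as about the same. Across the methods, the barrier in free energy (harmonic, 1 M) above the reactant at its lowest located minimum in the gas phase, always with the saddle point and the minima on both sides as optimised at B3LYP-D3(BJ)/def2-SVP, comes to 32.6 kcal/mol at B3LYP-D3(BJ)/def2-SVP, 27.9 kcal/mol at B3LYP-D3(BJ)/6-31G(d), 29.3 kcal/mol at M06-2X/6-31G(d), 28.4 kcal/mol at ωB97X-D/6-311+G(d,p) and 24.2 kcal/mol at ωB97M-V/def2-TZVP. The blind forecast of 27.0 kcal/mol for the barrier in free energy (harmonic, 1 M) above the reactant at its lowest located minimum at ωB97M-V/def2-TZVP//B3LYP-D3(BJ)/def2-SVP in the gas phase came out 2.8 kcal/mol too high. The whole step carries a -63.4 kcal/mol reaction energy in free energy (harmonic, 1 M) between the separate, relaxed molecules of the two sides at ωB97M-V/def2-TZVP//B3LYP-D3(BJ)/def2-SVP in the gas phase.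

The saddle point itself has a single imaginary frequency of 542i cm-1, and the path has a single stage. Take the bond that has to break on the carbon side. In the calculation this bond shows C6-C1 measuring 1.51 Å at the reactant end of the path and then C6-C1 measuring 1.60 Å at the transition state. The forecast of 1.95 Å for C6-C1 came out 0.35 Å too long. For the new bond, the optimised structures give C6-N9 measuring 1.43 Å at the product end of the path and C6-N9 measuring 2.18 Å at the transition state. The forecast of 2.05 Å for C6-N9 came out 0.13 Å too short, which counts as a hit. The bond to the departing nitrogen pair shows N9-N4 measuring 1.24 Å at the reactant end of the path and then N9-N4 measuring 1.82 Å at the transition state.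

How far has each bond come? The charges are IAO charges and the bond orders are of Wiberg's kind, in the IAO basis, at B3LYP-D3(BJ)/def2-SVP. For the two bonds being broken, the bond order of N9-N4 at the transition state, 0.46, is smaller than that of C6-C1, 0.77. The other three orders are a C6-N9 bond order of 0.17 at the transition state, a C1-N9 bond order of 1.46 and an N4-N7 bond order of 2.88. The atom departing with N7 carries a charge of 0.36 e on N4 at the reactant end of the path and then a charge of 0.14 e on N4 at the transition state. Its neighbour on the chain side carries a charge of -0.32 e on N9 at the reactant end of the path and then a charge of -0.24 e on N9 at the transition state.

The motion across the saddle point is shared out too: N9-N4 makes up 73% of the stretching of the three forming and breaking bonds in the imaginary mode, C6-N9 makes up 21% of the stretching of the three forming and breaking bonds in the imaginary mode, and C6-C1 makes up 5% of the stretching of the three forming and breaking bonds in the imaginary mode. As for the sequence, along the path C6-N9 lags behind N9-N4, and along the path C6-C1 lags behind N9-N4. Counted as progress, N9-N4 has covered 68% of the way to its product bond order at the transition state. C6-C1 has covered 21% of the way to its product bond order, and C6-N9 has covered 16% of the way to its product bond order. The forecaster's guess that the loss of dinitrogen would trail slightly does not hold: that loss leads. The three forming and breaking bonds have made 35% of their change in bond order on average. The blind forecast that the transition state would be central does not hold: the transition state is early.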